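`CC/[CH:3]=[N+:9](/C)[O-:6].O=C(C(F)(F)F)[CH:1]=[CH2:5]`

Two bonds have to be made, C3-C5 and O6-C1, in the reaction `CC/[CH:3]=[N+:9](/C)[O-:6].O=C(C(F)(F)F)[CH:1]=[CH2:5]>>CC[C@@H:3]1[N:9](C)[O:6][C@H:1](C(=O)C(F)(F)F)[CH2:5]1`. Neither partner has to lose a link between two atoms outright: C3-N9 drops to a single bond and C5-C1 drops to a single bond, while every atom stays joined to its old neighbours. The step drawn here, read from left to right, is a 1,3-dipolar cycloaddition of a nitrone to an alkene.

The nitrone `CC/[CH:3]=[N+:9](/C)[O-:6]` holds the chain C3, N9, O6. C3 carries an ethyl group and one hydrogen and is doubly bonded to N9; N9 carries a methyl group and the formal positive charge; O6 carries the formal negative charge. The alkene `O=C(C(F)(F)F)[CH:1]=[CH2:5]` holds the double bond C5-C1: C5 is a methylene end, and C1 carries one hydrogen and the trifluoroacetyl group. The ends of the chain, C3 and O6, are the atoms that meet the two alkene carbons, C3 going to C5 and O6 going to C1. In the product `CC[C@@H:3]1[N:9](C)[O:6][C@H:1](C(=O)C(F)(F)F)[CH2:5]1` the atoms C3, N9, O6, C1 and C5 stand in a ring of five atoms, with the ethyl group still on C3 and the trifluoroacetyl group still on C1. The transition state in the calculation is exo, with the carbonyl group on C1 s-cis.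

Two conventions hold from here on: unless something else is named, barriers are counted from the complex of the two partners and given in electronic energy, in the gas phase, at B3LYP-D3(BJ)/def2-SVP, and bond orders are Wiberg bond orders in the IAO basis.

How far apart do C3 and C5 stand near the start, and O6 and C1? At 1% of the stretch of the path in which the bonds change, the electronic energy at B3LYP-D3(BJ)/def2-SVP in the gas phase is 3.3 kcal/mol above the complex of the two partners, with C3-C5 at 2.69 Å (bond order 0.08), O6-C1 at 2.64 Å (0.05).

Where does the transition state for making C3-C5 and O6-C1 lie? The transition state lies at 43% of the stretch of the path in which the bonds change.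

How high is the transition state that joins C3 to C5 and O6 to C1? The calculated climb comes out as a barrier of 10.4 kcal/mol at B3LYP-D3(BJ)/def2-SVP in the gas phase, in electronic energy, above the complex of the two partners. Beside it stands a barrier of 14.8 kcal/mol at ωB97M-V/def2-TZVP//B3LYP-D3(BJ)/def2-SVP in the gas phase, in electronic energy, above the complex of the two partners.

Which of the two new bonds, C3-C5 or O6-C1, has come further at that point? At the transition state, C3-C5 is further along than O6-C1.

And how far have the bond changes come there on average? Judged by how far the bond changes have come at the transition state, 37% on average (under 40% early, over 60% late), the transition state is early; the per cent of the stretch says where it lies on the way, which is another measure.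

Do C3-C5 and O6-C1 change together or one after the other? Along the path C3-C5 changes before O6-C1. C3-C5 is half changed at 43% of the stretch of the path in which the bonds change, and O6-C1 is half changed at 69% of that stretch. The path has a single stage.

And how far apart do the same atoms, C3 and C5, O6 and C1, stand toward the close of the stretch? At 99% of the stretch of the path in which the bonds change, the electronic energy at B3LYP-D3(BJ)/def2-SVP in the gas phase is 11.3 kcal/mol below the complex of the two partners, with C3-C5 at 1.56 Å (bond order 0.96), O6-C1 at 1.54 Å (0.87).

From the point at 99% of that stretch the energy has 5.2 kcal/mol yet to fall to the minimum at the product end of the path. The calculation gives a reaction energy of -16.5 kcal/mol at B3LYP-D3(BJ)/def2-SVP in the gas phase, in electronic energy, between the minima at the two ends of the path.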